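Begin with me at the reactant end of the path, before any bond has started to change, and take the whole step as drawn: `COC(=O)[CH:2]=[N+:1]=[N-:6].C/[CH:4]=[N:7]/C>>COC(=O)[C@H:2]1[N:1]=[N:6][N:7](C)[C@H:4]1C`. As drawn, from left to right, this step is a 1,3-dipolar cycloaddition of a diazo compound to an imine. What do you have on the left? Two separate molecules. The diazo compound has a chain of three reacting atoms, running C2, N1, N6. N1 carries a formal positive charge and N6 a formal negative charge. C2, the carbon at the end of that chain, bears one hydrogen and a methyl ester group, attached through the carbonyl carbon of the ester. The second molecule is the imine, whose double bond joins C4 to N7. What sits on those two atoms? C4 bears a methyl group and one hydrogen, and N7 bears a methyl group.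

Now, which new bonds must you draw to get from left to right? There are two. C2-C4 forms, joining the diazo carbon to the imine carbon. N6-N7 forms, joining the terminal nitrogen of the diazo group to the imine nitrogen. What happens to the drawn double bonds at these atoms? C2-N1 drops to a single bond, and C4-N7 drops to a single bond. Nothing is lost from either molecule: every atom on the left reappears on the right.

Walk around the product and you can check this for yourself. The ring runs C2, N1, N6, N7, C4 and back to C2, which makes five atoms, three of them nitrogen. N1 and N6 are drawn with a double bond between them, and the formal charges of the diazo group are gone. The ester group stays on C2 and the methyl group stays on C4, so the two substituted carbons end up as neighbours in the ring. Each of them still bears its hydrogen, and each is drawn as a stereocentre. The methyl group on N7 stands next to C4.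

Between these two ends lies the saddle point, where the reacting atoms form a ring of five atoms and the ester carbonyl group is s-trans to the C2-N1 bond. The calculation followed a path from that saddle point down to both ends.

How far a bond has come means the share that it has made of its change in Wiberg bond order between the path's two ends; energies are electronic, at B3LYP-D3(BJ)/def2-SVP, in the gas phase, counted from the complex of the two partners. The barrier comes to 26.7 kcal/mol, the reaction energy to -12.0 kcal/mol. The saddle point in numbers: C2-C4 2.08 Å (bond order 0.46) and N6-N7 2.07 Å (bond order 0.39). There the two forming bonds have come 40% of their way on the mean; in its class, 53 steps computed alike, the median is 37% and eight of ten lie between 33% and 41%: this step lies at the upper edge of that span, within a point of its end. Halved at the median of their reaction energies, -14.6 kcal/mol, these steps show a median of 34% at the saddle points of the more downhill half and of 40% in the other half: in this class the bonds have come less far at the saddle points of the more downhill steps; this step is of the less downhill half. Three classes, computed alike and ordered by their median reaction energies, each with that median and, behind it, the median of how far the bonds have come at its saddle points: a loss of carbon dioxide from a dioxazolone to an isocyanate (the Lossen type), 239 steps: -46.1 kcal/mol, 45%; this step's class, 53 steps: -14.6 kcal/mol, 37%; a sulfoxide syn elimination, 65 steps: +1.2 kcal/mol, 50%. Of every 100 steps of this step's class 60 have the bond in C2-C4's place further along at the saddle point, 0 the one in N6-N7's place, and in 40 the two are level or no call can be made; for this step no call can be made. Eight of ten or more of the steps of this step's class keep within 4 points of its median; allow for as much on a next step of the class; less far the more downhill that next step is. At the more reliable ωB97M-V/def2-TZVP the median reaction energy for the sulfoxide syn elimination would be about +10 kcal/mol in place of +1.2 kcal/mol.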